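In `[CH:9]#[N+:1][CH2-:8].CO[C:2]#[C:5]C>>CO[C:2]1=[C:5](C)[CH:9]=[N:1][CH2:8]1`, two bonds form, C9-C5 and C8-C2, and no bond breaks: the two ends of a three-atom chain add across the two carbons of a triple bond. The chain is a nitrile ylide. Its atom C9 carries one hydrogen and is triply bonded to N1, which bears the formal positive charge, while N1 is singly bonded to the methylene end C8, which bears the formal negative charge. The other molecule is an alkyne with no hydrogen on either triple-bonded carbon: C2 carries a methoxy group through its oxygen, and C5 carries a methyl group. Along with the two new bonds, C5-C2 drops from a triple to a double bond. The product is a neutral five-membered ring containing one nitrogen atom. In that ring, C9 keeps its hydrogen and has a double bond to N1, C8 is a ring methylene carbon, and the formal charges on N1 and C8 are gone.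

This reaction's class has a card (the numbers of one class's reactions, counted together), which rests on 30 reactions of our own computing; each is, as drawn, a 1,3-dipolar cycloaddition of a nitrile ylide to an alkyne; these reactions all pair a nitrile ylide with a disubstituted alkyne. All energies here are electronic, at ωB97M-V/def2-TZVP//B3LYP-D3(BJ)/def2-SVP in the gas phase, and a barrier is measured from the complex of the two partners. With 13.1 kcal/mol as their median, eight of ten of the card's barriers fall between 10.8 kcal/mol and 16.2 kcal/mol. Estimating each member by the median of all the others gives a mean absolute error of 1.7 kcal/mol, and 70% of the members come out within two kcal/mol. Made without this reaction, the estimate is 13.1 kcal/mol. 13.9 kcal/mol is the barrier from this reaction's own calculation. The range of eight in ten of the card's barriers has this one inside it. By 0.8 kcal/mol the estimate is too low: a miss smaller than the card's mean error, 1.7 kcal/mol. At the saddle point, in eight of ten of the card's reactions C9-C5 measures between 2.33 Å and 2.51 Å; the card's estimate is 2.45 Å, the calculated length 2.58 Å; in eight of ten of the card's reactions C8-C2 measures between 2.42 Å and 2.63 Å; the card's estimate is 2.54 Å, the calculated length 2.34 Å. Which of the two forming bonds is the longer, the estimate has wrong: it says C8-C2, the calculation C9-C5.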